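Bonds to make and break in `N[C:9]1=[C:6](N)C[O:8][C:5]1=[O:7]>>N[C:9](=[C:5]=[O:7])[C:6]1(N)C[O:8]1`: C6-O8 forms and C5-O8 breaks. In this step a carbon-oxygen bond forms, a carbon-oxygen bond breaks, a carbon-carbon single bond becomes a double bond and a carbon-carbon double bond becomes a single bond; the steps of its class, steps that start from one molecule, taken from two public data sets and computed anew, all share this pattern of bonds between the same elements. The sorting looks at the changing bonds and at which of them share an atom, at nothing beyond in the molecule; the members hold up to 10 non-hydrogen atoms.

The reactant is a five-membered unsaturated lactone. Going round its ring: C5 is the carbonyl carbon, with O7 outside the ring, and it is tied to the ring oxygen O8; O8 is tied to an unlabelled methylene; the methylene is tied to C6; C6 is double-bonded to C9; and C9 closes the ring back onto C5. C6 and C9 each carry an amino group, one on each end of the ring double bond. Note for later: C6 and O8 start out one atom apart, with the methylene between them. C5-O8 is the single bond of the ester group between the carbonyl carbon and the ring oxygen. In the same step C9-C6 drops to a single bond and C5-C9 rises to a double bond. At the saddle point C5, C9, C6 and O8 form a ring of four atoms, with O7 outside it. New in the product are a three-membered epoxide ring of C6, O8 and the methylene, and a ketene unit running from C9 through C5 to O7. C6 now bears its amino group and C9 as well as the two ring bonds.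

Counted from the minimum at the reactant end of the path: electronic energies, gas phase, geometries from B3LYP-D3(BJ)/def2-SVP throughout. The barrier of this step: 66.7 kcal/mol at B3LYP-D3(BJ)/def2-SVP; 67.5 kcal/mol at ωB97M-V/def2-TZVP; the move, +0.8 kcal/mol. That move has a median of +0.7 kcal/mol in its class (302 steps computed alike) and runs from -1.5 kcal/mol to +4.4 kcal/mol in eight of ten: this step lies inside that span. A median move of +0.7 kcal/mol is less than the scatter around it: the allowance counts for more than the median; for a next step computed alike expect the barrier at ωB97M-V/def2-TZVP within 3.7 kcal/mol of its barrier at B3LYP-D3(BJ)/def2-SVP plus the class's median: of the steps counted, eight of ten or more bear that out. With nothing added this step's barriers at B3LYP-D3(BJ)/def2-SVP and at ωB97M-V/def2-TZVP lie 0.8 kcal/mol apart; the class's median added gives a sum of 67.4 kcal/mol, 0.1 kcal/mol away: within the allowance. This step is one of the 302 steps counted.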